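`[Pd:5]([C@H:4](C(OC)=O)[CH2:6]c1cc(NC(Nc2cc(nc(Cl)c2)OCC)=O)cc(n1)Cl)([Br:1])<-[P:2](C)(C)C`

How high is the barrier for a palladium alkyl to pass a hydrogen from C6 to the metal? The drawing sets out the case: `[Pd:5]([C@H:4](C(OC)=O)[CH2:6]c1cc(NC(Nc2cc(nc(Cl)c2)OCC)=O)cc(n1)Cl)([Br:1])<-[P:2](C)(C)C>>[PdH:5]<-1(<-[CH:4](C(OC)=O)=[CH:6]1c1cc(NC(Nc2cc(OCC)nc(Cl)c2)=O)cc(n1)Cl)([Br:1])<-[P:2](C)(C)C`. Arrows mark atoms through which ligands lend electrons to the metal, and neighbouring carbons with arrows are held side-on as one unit. As drawn, the step is a beta-hydride elimination at palladium. At the start Pd5 carries trimethylphosphine and bromide, C4 carries a methyl ester, and C6 carries a chloropyridine ring, joined through a urea to a second chloropyridine with an ethoxy group. OrbMol v2 (a neural network potential) gave geometries and energies. The drawing leaves it out, but at the start H6 and C6 are already held by Pd5, an agostic contact. As drawn, Pd5-H6 forms, and C6-H6 breaks; C6 joins Pd5 as part of the bound alkene. The bound alkene ends with its two groups on one side of the double bond. On Pd5, C4 lies opposite P2 at the start and the former H6 opposite Br1 at the end, and no rearranged form was calculated.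

A blind forecast came first, and it saw a note on the starting form, the drawing and the kind of step, and no number. The forecaster reasoned that the agostic start had already paid for much of the approach, leaving only the shift of H6 onto Pd5 and the turn of C4 and C6 toward a side-on alkene, and it therefore looked for a small barrier. It judged that bromide, lying opposite H6, would welcome the growing hydride, and that the neutral metal remained a fair acceptor. It reckoned that the ester on C4 and the electron-poor chloropyridyl group on C6 would together raise the barrier slightly, while releasing C4 from its strained place opposite the phosphine would offset part of that rise. It pictured the product as a little uphill and close in energy to the saddle point, and it placed that saddle point late. From this it took the bond from H6 to Pd5 to be almost complete there and the bond from C6 to H6 to be well stretched.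

OrbMol v2 imitates ωB97M-V/def2-TZVPD, and a small network trained at this level on like steps corrected the electronic energies. Zero-point energy is not part of the electronic energies, while a hydrogen moves in this step. Energies are gas-phase electronic energy, measured from the starting minimum, unless said otherwise. The step crosses a saddle point 1.8 kcal/mol above the start in electronic energy and carries a free energy barrier of 1.2 kcal/mol at 298 K and one atmosphere (Grimme's treatment of low modes). The barrier is that of a single starting conformer. The guess for the barrier in electronic energy, 6.0 kcal/mol, ended up 4.2 kcal/mol too high. The correction enters the electronic energy only, and the thermal terms are the potential's own. End minus start is -0.8 kcal/mol in electronic energy, too little to call one the lower; in free energy at 298 K, the end minus the start is -0.9 kcal/mol. One barrier of the step, forward or back, lies near the method's error.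

In the first minimum C6-H6 is 1.22 Å, at the saddle point 1.65 Å; the guess of 1.50 Å for C6-H6 at the saddle was 0.15 Å too short. Pd5-H6 passes from 1.56 Å in the transition state to 1.53 Å in the second minimum; the guess for Pd5-H6 at the saddle point, 1.60 Å, was 0.04 Å too long. Pd5-C6 is 2.26 Å in the first minimum and 2.24 Å at the transition state; at the saddle point Pd5-C4 reads 2.15 Å; it is 2.06 Å in the first minimum and 2.25 Å in the second minimum. At the saddle point C4-C6 stands at 1.41 Å; it is 1.48 Å in the first minimum and 1.37 Å in the second minimum. Pd5-Br1 passes from 2.44 Å in the first minimum to 2.49 Å at the transition state and to 2.53 Å in the second minimum; Pd5-P2 is 2.33 Å in the first minimum, 2.29 Å at the saddle and 2.25 Å in the second minimum. Only this one step of the cycle was calculated.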